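`C[C:6]1(C)[O:7][CH:9]=[C:8]1C(=O)C(F)(F)F>>C[C:6](C)=[C:8](C(=O)C(F)(F)F)[CH:9]=[O:7]`

`CO[C:8]1=[CH:9][O:7][C:6]1(C)C>>CO[C:8]([CH:9]=[O:7])=[C:6](C)C`

Taken from left to right as drawn, the one reaction is a four-electron ring opening of a 2H-oxete and so is the other.

One group separates the two reactions: the substituent on C8 is a trifluoroacetyl group in the trifluoroacetyl member and a methoxy group in the methoxy member. On the left-hand side of each reaction stands a four-membered ring built from C6, O7, C9 and C8, with two methyl groups on C6 and a double bond between C8 and C9. On the right-hand side stands an open-chain molecule in which C8 carries a formyl group, made up of C9 and O7, and an isopropylidene unit, made up of C6 and its two methyl groups. The same bonds change in both members. The O7-C6 bond breaks, which removes the ring. The C9-C8 bond drops to a single bond. The C8-C6 bond rises to a double bond, and the O7-C9 bond rises to a double bond. The varied group is bonded directly to C8 on both sides of both reactions, so it sits on an atom whose bonds change, next to C6 and C9. The trifluoroacetyl group is attached through its carbonyl carbon, and the methoxy group through its oxygen.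

Neither the level nor the medium changes: each number is a reaction energy at B3LYP-D3(BJ)/def2-SVP in the gas phase; lower means more negative or less positive, and a lower member is named only where the two differ by more than 1.0 kcal/mol; both reaction energies are defined alike: the difference between the reactant and the product, each at its lowest located minimum, with the left-hand side subtracted; structures are not part of the comparison: reactants and products are those of B3LYP-D3(BJ)/def2-SVP, and so are the harmonic frequencies; the conditions behind a free energy are an ideal gas at 1 atm for each molecule, and 298.15 K.

Taken in electronic energy, the reaction energy is -13.3 kcal/mol in the trifluoroacetyl member's case and -26.2 kcal/mol in the methoxy member's: the methoxy member is lower in reaction energy by 12.9 kcal/mol.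

For the reaction energy in free energy the calculation returns -14.7 kcal/mol for the trifluoroacetyl member and -28.3 kcal/mol for the methoxy member: a difference of 13.6 kcal/mol, and the methoxy member lies lower.

The difference, the methoxy member's reaction energy less the trifluoroacetyl member's, is itself a reaction energy: that of a formal exchange, the methoxy member's reaction run forwards and the trifluoroacetyl member's run backwards.

Between electronic energy and free energy the shifts in reaction energy are -1.4 kcal/mol for the trifluoroacetyl member, -2.1 kcal/mol for the methoxy member; with its sign, the difference is -12.9 kcal/mol before and -13.6 kcal/mol after the change, 0.7 kcal/mol apart.

From 264 reactions of this class 368 pairs were formed and counted: by size, reaction energies shift by 1.4 kcal/mol in the median and differences change by 0.4 kcal/mol; eight in ten differences change by no more than 0.7 kcal/mol; a lower member can be named in electronic energy in 303 pairs: in free energy the same member is lower in 290, the other in none, and the call is too close in 13; that count includes this pair.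

On a further pair from this class, take the difference as it stands in electronic energy and use that value in free energy: eight pairs out of ten stay within 0.7 kcal/mol; of the 303 ranked pairs the ranking survives in 290; single reaction energies are shifted at least twice as much, 1.4 kcal/mol against 0.4 kcal/mol in the median; whether the harmonic treatment is right in itself, these counts do not say.

This pair's own difference changes by 0.7 kcal/mol between the two settings, within the rule's 0.7 kcal/mol; the methoxy member stays the lower member, in electronic energy and in free energy.

How often such an estimate holds was counted on some computed cases of the class; for further cases it may hold less often.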